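`C[Si:9](C)(C)[N:2]1CCC[C:1]1=[O:3]`

A trimethylsilyl group sits on the ring nitrogen N2 of a five-membered lactam, and the carbonyl carbon C1 next to N2 bears O3: `C[Si:9](C)(C)[N:2]1CCC[C:1]1=[O:3]>>C[Si:9](C)(C)[O:3][C:1]1=[N:2]CCC1`. As drawn, from left to right, this step is a 1,3-shift of a silyl group from nitrogen to oxygen. Si9 carries three methyl groups, and N2 is its fourth substituent. N2 has three single bonds, to Si9, to C1 and to a ring methylene carbon, and it bears no hydrogen. C1 is joined to N2 by a single bond, to O3 by a double bond and to another ring methylene carbon. O3 is bonded to C1 alone. N2, C1 and O3 make up a three-atom chain, and Si9 stands at the nitrogen end of it in the reactant. The Si9-N2 bond breaks and the new Si9-O3 bond forms. N2-C1 rises to a double bond, and C1-O3 drops to a single bond. In the product `C[Si:9](C)(C)[O:3][C:1]1=[N:2]CCC1`, O3 links C1 to the silyl group, and N2 bears no silicon and carries its double bond to C1 inside the ring. The geometries come from B3LYP-D3(BJ)/def2-SVP; the barriers, electronic energies in the gas phase, count from the reactant at its lowest located minimum. At B3LYP-D3(BJ)/def2-SVP this step's barrier is 27.6 kcal/mol, at B3LYP-D3(BJ)/def2-TZVP 26.9 kcal/mol: a move by -0.7 kcal/mol. For that change the class's median is -0.5 kcal/mol over 185 steps computed alike; eight of ten lie between -0.9 kcal/mol and -0.2 kcal/mol; this step lies inside that span. For a next step of this class computed alike, add the class's median to its barrier at B3LYP-D3(BJ)/def2-SVP and allow 0.4 kcal/mol either way for the barrier at B3LYP-D3(BJ)/def2-TZVP: the sum lay that near in eight of ten or more of the steps counted. 0.7 kcal/mol is this step's miss with nothing added, 0.2 kcal/mol its miss with the median added (27.6 kcal/mol gives 27.1 kcal/mol, against 26.9 kcal/mol at B3LYP-D3(BJ)/def2-TZVP); the second is within the allowance. The 185 steps counted include this step.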